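Question: for the fragmentation `[H]/N=[C:8](\C(N)=O)[CH2:1][CH:4](O)[CH2:9]O>>O[CH:4]=[CH2:1].[H]/N=[C:8](/C(N)=O)[CH2:9]O`, what did a blind forecast say about the barrier, the changing bonds and the position of the transition state, and how does each item compare with the calculation?

The forecaster could see the drawn structures, the list of bonds that change, and the method to be used. It could see nothing of the calculated geometry or energies. The reactant `[H]/N=[C:8](\C(N)=O)[CH2:1][CH:4](O)[CH2:9]O` gives two products, `O[CH:4]=[CH2:1]` and `[H]/N=[C:8](/C(N)=O)[CH2:9]O`. Read off the drawings, C9-C8 forms, C4-C9 breaks and C1-C8 breaks, while C4-C1 rises to a double bond. The four reacting carbon atoms make up a ring of four atoms at the transition state.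

The forecaster reasoned that moving a saturated carbon fragment through a four-centre array should be a poor orbital arrangement. It reasoned that no lone pair and no hydrogen would be placed to relay electrons around the ring. The substituents were expected to help the transition state only slightly. From this the forecaster concluded that the barrier should lie above that of ordinary pericyclic steps. The forecaster argued that exchanging a single bond for a weaker pi bond should put the products above the reactant. With that energy balance the forecaster expected a transition state past the midpoint, and it guessed a late one. It expected the breaking C4-C9 bond to be stretched substantially, and it expected the forming C9-C8 contact to be somewhat longer than that.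

The saddle point and the energies are the RGD1 data set's: electronic energies at B3LYP-D3/TZVP in the gas phase, each side as the set optimised it, each molecule on its own. The set assigned the saddle point to this reaction with a trained classifier and reports no path followed from it at a DFT level. Bond orders (Wiberg, IAO basis) and IAO charges are ours, at B3LYP-D3(BJ)/def2-SVP on the set's geometries.

The geometry comes next. The saddle point shows lengths of 1.95 Å for C9-C8 and 2.44 Å for C4-C9 and 1.58 Å for C1-C8 at the transition state. On the two bonds that share C9: C4-C9 at the transition state, 2.44 Å, is longer than C9-C8, 1.95 Å. The bond orders describe the same ring, with C9-C8 with a bond order of 0.55 at the transition state, C4-C9 with a bond order of 0.21 and C1-C8 with a bond order of 0.85. The bond that becomes the enol double bond appears as C4-C1 with a bond order of 1.10. On how much of its change each bond has made: C9-C8 stands at 56% of its change in bond order, and C4-C9 stands at 78% of its change in bond order. The third bond is the one from C8 to the methylene carbon: C1-C8 stands at 15% of its change in bond order. Averaged over the ring, the three forming and breaking bonds have made 50% of their change in bond order on average. The calculation also gives a synchronicity of 0.65 at the transition state.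

Now the energies. The calculation gives a barrier of 89.3 kcal/mol above the reactant. For the balance between the two sides it gives a reaction energy that comes to 28.2 kcal/mol. The back reaction has a reverse barrier of 61.1 kcal/mol above the separate products.

The verdicts, item by item. On the height of the barrier: the blind forecast of 72.0 kcal/mol for the barrier was 17.3 kcal/mol too low. On the forming bond: the blind forecast of 2.22 Å for C9-C8 at the transition state was 0.27 Å too long. On the breaking bond of the diol backbone: the forecast of 2.12 Å for C4-C9 was 0.32 Å too short. On the position of the saddle point: the blind forecast that the transition state would be late does not hold: the transition state is central.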